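Which bonds must be made and broken in `CC(=O)[N-:3][N+:5](C)=[CH2:2].C[C:4](C=O)=[CH2:6]>>CC(=O)[N:3]1[N:5](C)[CH2:2][C@@:4](C)(C=O)[CH2:6]1`, and what barrier does the calculation give for this step and for a next one of its class?

The step drawn here, read from left to right, is a 1,3-dipolar cycloaddition of an azomethine imine to an alkene.

The bonds to be made are C2-C4 and N3-C6. No bond breaks outright: C2-N5 drops to a single bond, and C4-C6 drops to a single bond. The azomethine imine `[CH2:2]=[N+:5](C)[N-:3]C(C)=O` is an open chain of N3, N5 and C2. N3 carries the formal negative charge and an acetyl group. N5 carries the formal positive charge and a methyl group, and it is double-bonded to C2, a methylene end. The alkene `[CH2:6]=[C:4](C)C=O` has a methyl group and a formyl group on C4, and its other end, C6, is a methylene end. The new bonds join C2 to the substituted alkene carbon and N3 to the unsubstituted one. The product `CC(=O)[N:3]1[CH2:6][C@:4](C)(C=O)[CH2:2][N:5]1C` has a new five-membered ring of N3, N5, C2, C4 and C6 and carries no formal charges. N3 now bears C6, and C4 now bears four carbon neighbours, with the configuration as drawn.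

Barriers from the separated molecules, in electronic energy, in the gas phase, on geometries optimised at B3LYP-D3(BJ)/def2-SVP. This step's numbers are for its exo transition state. From B3LYP-D3(BJ)/def2-SVP to ωB97M-V/def2-TZVP this step's barrier goes from 4.2 kcal/mol to 9.8 kcal/mol: by +5.6 kcal/mol. The class's own record, 339 steps computed alike: a median move of +5.8 kcal/mol, eight of ten from +4.4 kcal/mol to +7.4 kcal/mol: this step lies inside that span. What carries over to a next step computed alike is the barrier at B3LYP-D3(BJ)/def2-SVP plus the class's median, with an allowance of 1.6 kcal/mol, as an estimate of the barrier at ωB97M-V/def2-TZVP: no fewer than eight of ten counted steps lay within the allowance. The bare distance between this step's two barriers is 5.6 kcal/mol; the class's median added gives a sum of 10.0 kcal/mol, 0.2 kcal/mol away: within the allowance. This step is itself among the 339 steps counted.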